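`[CH:2]#[N+:7][S-:8].C[C:3](C)=[CH:4]C=O>>C[C:3]1(C)[CH:2]=[N:7][S:8][C@@H:4]1C=O`

`[CH:2]#[N+:7][S-:8].C[C:3](C)=[CH:4]c1ccc(Br)cc1>>C[C:3]1(C)[CH:2]=[N:7][S:8][C@@H:4]1c1ccc(Br)cc1`

Read from left to right, both reactions drawn here are of one class: each is a 1,3-dipolar cycloaddition of a nitrile sulfide to an alkene.

The formyl member and the 4-bromophenyl member share one partner, the nitrile sulfide. It is a short chain of three atoms: C2 carries a hydrogen and a triple bond to N7, and N7 is bonded to S8. As drawn, N7 has the formal plus charge and S8 the formal minus charge. Both alkenes also share a core: C3 carries two methyl groups and a double bond to C4, and C4 carries one hydrogen. In each reaction, two bonds form: C2-C3 and S8-C4. C3-C4 drops to a single bond, and C2-N7, a triple bond in the partner, is a double bond in the product. No atom is lost, and the formal charges are gone from the drawing.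

The one change is the group on C4: a formyl group in the formyl member, and a benzene ring with bromine opposite its point of attachment in the 4-bromophenyl member. That group sits directly on a reacting atom, an end of the new S8-C4 bond.

Each product is a five-membered ring of three carbons, one nitrogen and one sulfur. In that ring, N7 is bonded to S8, and C3, with its two methyl groups, stands between C2 and C4.

Every barrier below is an electronic energy at B3LYP-D3(BJ)/def2-SVP; the energies in both media rest on the geometries optimised in the gas phase; a gap is called only where it is larger than 1.0 kcal/mol; either member's barrier starts from the separated molecules.

For the formyl member the barrier in the gas phase is 4.2 kcal/mol, for the 4-bromophenyl member it is 6.1 kcal/mol; the formyl member's is the lower by 1.9 kcal/mol.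

In a conductor-like polarizable continuum model of toluene, the formyl member has a barrier of 5.4 kcal/mol and the 4-bromophenyl member one of 7.2 kcal/mol: the formyl member has the lower barrier, by 1.8 kcal/mol.

With the change of medium the formyl member's barrier moves by +1.2 kcal/mol and the 4-bromophenyl member's by +1.1 kcal/mol; the gap between the two, counted as the 4-bromophenyl member's barrier less the formyl member's, changes from +1.9 kcal/mol to +1.8 kcal/mol, by 0.1 kcal/mol.

Over 522 counted pairs, made of 364 reactions of this class, a gap moves by 0.3 kcal/mol in the median where a barrier moves by 1.5 kcal/mol (sizes alone), and by 0.6 kcal/mol or less in eight pairs of ten; where the gap is called in the gas phase, in 284 pairs, the order holds in the conductor-like model of toluene in 258, turns in none and is too close to call in 26; this pair is one of those counted.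

With a further pair of the class in view, what the gap is in the gas phase serves as the estimate in the conductor-like model of toluene, and eight of ten stay within 0.6 kcal/mol of that; a single barrier is another matter: its median move, 1.5 kcal/mol, is at least twice the gap's, 0.3 kcal/mol; what is counted is what the change of medium does to a pair's gap, not the error of the continuum model.

Here the gap moves by 0.1 kcal/mol, which is within the allowance of 0.6 kcal/mol; the pair's order holds: the formyl member has the lower barrier in the gas phase and in the conductor-like model of toluene.

How often such an estimate holds was counted on some computed cases of the class; for further cases it may hold less often.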